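In `OC[c:1]1[n:3][n:4][cH:5][n:2][n:7]1` the hydroxymethyl group sits on C1 and a plain hydrogen on C5. N3 and N7 flank C1, while N4 and N2 flank C5. In `C[C:11]#[CH:9]` the methyl group sits on C11, and C9 is the terminal carbon with its hydrogen. The step as drawn is `OC[c:1]1[n:3][n:4][cH:5][n:2][n:7]1.C[C:11]#[CH:9]>>C[C:11]1=[CH:9][C@H:5]2[N:4]=[N:3][C@:1]1(CO)[N:7]=[N:2]2`. Two bonds form, C1-C11 and C5-C9, and all four nitrogens stay in the drawn product `C[C:11]1=[CH:9][C@H:5]2[N:4]=[N:3][C@:1]1(CO)[N:7]=[N:2]2`. That structure holds a double bond at C11-C9 and double bonds at N3-N4 and N7-N2. The hydroxymethyl group stays on C1, the hydrogen stays on C5, and the methyl group stays on C11.

The step drawn here, read from left to right, is a Diels-Alder reaction of an azine with an alkyne.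

From the structures one would expect one stage: a single transition state and no intermediate. The forecaster reasoned that C5 would be the more exposed ring carbon and that the terminal carbon C9 would be its best match. It concluded that C5-C9 would change before C1-C11. For the height of the barrier, the forecaster thought that the triple bond would have to bend and that the methyl group would help a little while the hydroxymethyl group would hurt a little. The forecaster expected a strongly exothermic step and concluded that the transition state would be central.

Now to the calculation. Unless something else is named, an energy here is an electronic energy at B3LYP-D3(BJ)/def2-SVP in the gas phase and a barrier is counted from the complex of the two partners. Bond orders are Wiberg bond orders in the IAO basis.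

For the gaps at C1-C11 and C5-C9, once 24% of the stretch of the path in which the bonds change lies behind, the electronic energy at B3LYP-D3(BJ)/def2-SVP in the gas phase has come to 17.0 kcal/mol above the complex of the two partners; C1-C11 measures 2.52 Å (bond order 0.13), C5-C9 measures 2.25 Å (0.19).

Where does the transition state lie? 40% of the stretch of the path in which the bonds change lies before the transition state. With the second method on the same geometry, the climb comes out as a barrier that comes to 22.4 kcal/mol above the complex of the two partners, in electronic energy at ωB97M-V/def2-TZVP//B3LYP-D3(BJ)/def2-SVP in the gas phase. Along the path itself the calculation has a barrier that comes to 20.0 kcal/mol above the complex of the two partners, in electronic energy at B3LYP-D3(BJ)/def2-SVP in the gas phase. The blind forecast of 21.0 kcal/mol for the barrier in electronic energy above the complex of the two partners at B3LYP-D3(BJ)/def2-SVP in the gas phase proved 1.0 kcal/mol too high, which counts as a hit. On how far the bonds have come at that point, the blind forecast that the transition state would be central does not hold: at the transition state the two forming bonds stand, on average, at 31% of their change in bond order; under 40% counts as early and over 60% as late, so it is early; the per cent of the stretch measures something else, the place on the way.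

Do the two new bonds change one after the other? The blind forecast that C5-C9 would change before C1-C11 along the path has the numbers leaning its way: they put C5-C9 ahead, though not by enough on every measure for a firm call. The forecast that the path would run in one stage holds: along the path the bonds change in one stage.

Turn once more to C1-C11 and C5-C9: once 100% of the stretch of the path in which the bonds change lies behind, the electronic energy at B3LYP-D3(BJ)/def2-SVP in the gas phase has come to 28.2 kcal/mol below the complex of the two partners; C1-C11 measures 1.61 Å (bond order 0.93), C5-C9 measures 1.52 Å (1.00).

The path goes on beyond the point at 100% of that stretch: the energy there is still 4.2 kcal/mol above the minimum at the product end of the path. The calculation gives a -32.4 kcal/mol reaction energy between the minima at the two ends of the path, in electronic energy at B3LYP-D3(BJ)/def2-SVP in the gas phase.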